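`C[C:5]1=[CH:3][CH:4]=[CH:1]C1.C[CH:7]=[O:8]>>C[C@@:5]12C[C@@H:1]([CH:4]=[CH:3]1)[C@H:7](C)[O:8]2`

`C[C:5]1=[CH:3][CH:4]=[CH:1]C1.FC(F)(F)[CH:7]=[O:8]>>C[C@@:5]12C[C@@H:1]([CH:4]=[CH:3]1)[C@H:7](C(F)(F)F)[O:8]2`

The two reactions shown share their class: either one, taken from left to right as drawn, is a hetero-Diels-Alder reaction of a diene with a heterodienophile.

The methyl member and the trifluoromethyl member start from the same diene: a five-membered carbon ring with double bonds C3-C5 and C1-C4, a methyl group on C5, and a methylene carbon between C1 and C5. Its partner on the left-hand side is in each case an aldehyde, with C7 double-bonded to O8. On the right-hand side of each member the two partners have become one molecule, a bridged bicyclic ether. Two bonds form, the same two in both members: C1-C7 and C5-O8. They close a new six-membered ring of C1, C4, C3, C5, O8 and C7, and the methylene carbon is left as a one-atom bridge between C1 and C5. C7-O8 drops to a single bond, as do C3-C5 and C1-C4, and C4-C3 rises to a double bond. The one group that changes is the one on C7: a methyl group in the methyl member, a trifluoromethyl group in the trifluoromethyl member. On the left-hand side this group sits directly on the aldehyde carbon C7, an atom whose bonds change. On the right-hand side it sits on that same atom, now joined to C1 by the new bond and to O8 by a single bond.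

Neither the level nor the medium changes: each number is a reaction energy at B3LYP-D3(BJ)/def2-SVP in the gas phase; lower means further towards the negative; at 1.0 kcal/mol or less apart, two reaction energies are too close to call; the structures of reactants and products were optimised once, at B3LYP-D3(BJ)/def2-SVP, and their harmonic frequencies come from that level too; a reaction energy is, for both members, the difference between the separate, relaxed molecules of the two sides, left-hand side subtracted from right-hand side; in the free energies the temperature is 298.15 K and each molecule is an ideal gas at 1 atm; both reactions join two molecules into one; the entropy lost with the free motion of two molecules enters only the free energy, with a plus sign.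

For the reaction energy in electronic energy the calculation returns -9.9 kcal/mol for the methyl member and -20.9 kcal/mol for the trifluoromethyl member: the trifluoromethyl member is lower in reaction energy by 11.0 kcal/mol.

The methyl member has a reaction energy of 9.3 kcal/mol in free energy, the trifluoromethyl member one of -1.6 kcal/mol; the two differ by 10.9 kcal/mol, with the trifluoromethyl member the lower.

The trifluoromethyl member's reaction energy less the methyl member's equals the energy of an exchange on paper, in which the trifluoromethyl member's reaction runs forwards and the methyl member's backwards.

The step from electronic energy to free energy changes the reaction energy of the methyl member by +19.2 kcal/mol and that of the trifluoromethyl member by +19.3 kcal/mol: the difference goes from -11.0 kcal/mol to -10.9 kcal/mol, a change of 0.1 kcal/mol.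

The count for this class covers 479 pairs built from 470 reactions: 0.3 kcal/mol is the median size of a difference's change, 18.9 kcal/mol that of a reaction energy's shift; in eight pairs out of ten the change is 0.7 kcal/mol or less; a lower member can be named in electronic energy in 337 pairs: in free energy the same member is lower in 317, the other in none, and the call is too close in 20; this pair is part of that count.

For one more pair from the class, the difference in electronic energy serves as the estimate in free energy, to within 0.7 kcal/mol eight times out of ten; the ranking is kept in 317 of 337 ranked pairs; the 0.3 kcal/mol of a difference compares with 18.9 kcal/mol for a reaction energy on its own: at least double; agreement between the two settings is counted; the accuracy of the harmonic treatment is a separate matter.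

For this pair the rule is off by 0.1 kcal/mol, a miss within the 0.7 kcal/mol that covers eight pairs in ten; the ranking is the same both times: the trifluoromethyl member lies lower in electronic energy and in free energy.

How often such an estimate holds was counted on some computed cases of the class; for further cases it may hold less often.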